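When this nitrone meets this alkyne, which way round does the ring close, and how high is the barrier each way?

Let us begin with what the two ways round share. They start from the same two molecules. One is the nitrone `C1CC1[N+:7](=[CH2:3])[O-:2]`, with a cyclopropyl group on N7, the methylene end C3 joined to N7, and the oxygen O2 also on N7. The other is the alkyne `FC(F)(F)C[C:8]#[CH:1]`, whose terminal carbon C1 carries a hydrogen and whose inner carbon C8 carries the trifluoroethyl group. Either way, C3 and O2 each bond to one alkyne carbon in the same step. C3-N7 drops to a single bond, and the triple bond of the alkyne becomes a double bond. The reacting atoms form a ring of five atoms at the transition state. Each product holds a five-membered ring made of C1, C8, O2, N7 and C3, with the cyclopropyl group still on N7.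

Now the fork, which is a question of orientation: which alkyne carbon goes to which end of the nitrone? On the substituted carbon at carbon path, C3-C8 and O2-C1 form: `C1CC1[N+:7](=[CH2:3])[O-:2].FC(F)(F)C[C:8]#[CH:1]>>FC(F)(F)C[C:8]1=[CH:1][O:2][N:7](C2CC2)[CH2:3]1`. The ring carbon with the trifluoroethyl group is then bonded to the methylene carbon C3. On the substituted carbon at oxygen path, C3-C1 and O2-C8 form: `C1CC1[N+:7](=[CH2:3])[O-:2].FC(F)(F)C[C:8]#[CH:1]>>FC(F)(F)C[C:8]1=[CH:1][CH2:3][N:7](C2CC2)[O:2]1`. Here the same group stands on a ring carbon bonded to the oxygen O2.

That leaves three things to settle. How far have the new bonds come at each transition state? How high is each barrier? Which orientation does the calculation favour?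

Take the geometries. By bond order is meant the Wiberg bond order in the IAO basis, at B3LYP-D3(BJ)/def2-SVP. With C8 heading for C3, the optimised structure has C3-C8 at 2.17 Å and O2-C1 at 2.10 Å at the transition state of the substituted carbon at carbon path. How far have these two bonds come? On average the two forming bonds stand at 33% of their change in bond order. Now turn the alkyne round, with C8 heading for O2, and the optimised structure has C3-C1 at 2.14 Å and O2-C8 at 2.17 Å at the transition state of the substituted carbon at oxygen path. Ask the same of this pair of bonds: on average the two forming bonds stand at 32% of their change in bond order.

Next, the heights of the two saddle points. Here the level is ωB97M-V/def2-TZVP//B3LYP-D3(BJ)/def2-SVP in the gas phase, energies are told in electronic energy and a barrier is measured from the separated molecules, save where something else is named. Set side by side, going from the substituted carbon at carbon path to the substituted carbon at oxygen path lowers the barrier in electronic energy above the separated molecules at ωB97M-V/def2-TZVP//B3LYP-D3(BJ)/def2-SVP in the gas phase by 2.3 kcal/mol, from 13.7 kcal/mol to 11.4 kcal/mol. For this pair of molecules, the substituted carbon at oxygen path is favoured over the substituted carbon at carbon path, of the paths computed.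

What separates the two transition states, and the two products? Begin with the isomeric rings that the paths lead to: the reaction energy in electronic energy between the separate, relaxed molecules of the two sides at ωB97M-V/def2-TZVP//B3LYP-D3(BJ)/def2-SVP in the gas phase on the substituted carbon at oxygen path, -53.4 kcal/mol, is lower than that on the substituted carbon at carbon path, -51.9 kcal/mol. Then ask whether the new bonds have come a different distance in bond order on the two paths. The mean share of their change in bond order that the two forming bonds have made at the transition state of the substituted carbon at carbon path, 33%, and that at the transition state of the substituted carbon at oxygen path, 32%, are about the same. Where do the saddle points stand along their paths? The transition state is early in both paths. One more question concerns the balance between the two new bonds inside each transition state, and synchronicity is the number that describes it. The synchronicity at the transition state of the substituted carbon at carbon path, 0.92, is larger than that at the transition state of the substituted carbon at oxygen path, 0.84.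

One further pair of barriers remains to be set beside the first pair, so that you can judge the gap for yourself: the barrier in electronic energy above the separated molecules at B3LYP-D3(BJ)/def2-SVP in the gas phase on the substituted carbon at carbon path, 8.0 kcal/mol, is higher than that on the substituted carbon at oxygen path, 6.7 kcal/mol.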